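The forecaster could see the structures, the bonds that change, the level and the medium, and it could see no number of the calculation. The step as drawn is `c1(n[c:2](nc2c1ncn2C[C@@H]1Oc2c(cccc2)SC1)[Cl:7])Cl.c1(F)cc[c:5](cc1)[O-:8]>>[Cl-:7].n1[c:2]([O:8][c:5]2ccc(F)cc2)nc(c2ncn(C[C@@H]3Oc4c(cccc4)SC3)c12)Cl`.

The drawing shows an attack by an anionic nucleophile at a halogen-bearing aromatic carbon.

The substrate bears two chlorines on its ring carbons, and Cl7 is the one on C2. The 4-fluorophenoxide carries its negative charge on O8, which is bonded to C5. In the product O8 is bonded to both C5 and C2, Cl7 has left as chloride, and the second chlorine stays in place. C2-O8 forms and Cl7-C2 breaks.

What should the barrier and the two lengths look like? The forecaster reasoned that charge added at C2 could spread onto the two ring nitrogens beside it and into the fused imidazole ring. The forecaster thought that the remaining chlorine should add further electron withdrawal. The forecaster thought of phenoxide as a delocalised oxygen nucleophile that the para fluorine should change very little. The forecaster argued that the attack must also disturb the pyrimidine ring. It judged C2 to be less electrophilic than the other chlorine-bearing carbon. It expected this to raise the barrier.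

Chloride was thought to be a good leaving group and a weaker base than phenoxide. The forecaster concluded that any anionic adduct should be shallow or absent. It expected one nearly concerted transition state. C2-O8 should be clearly longer there than in the final ether. Cl7-C2 should be moderately stretched from its length in the substrate.

How high does the barrier lie? Both geometries and energies were taken from OrbMol v2, which is a neural network potential. Barriers count from the two partners' complex, as gas-phase free energy (low modes treated after Grimme, at 298 K and 1 atm), if nothing else is said. The calculation shows a 22.6 kcal/mol barrier. The blind forecast of 13.0 kcal/mol for the barrier came out 9.6 kcal/mol too low. The barrier belongs to one starting conformer.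

How do the two sides compare in energy? This step carries a reaction energy that comes to -20.4 kcal/mol from one end of the path to the other, the products staying together as one complex.

What do the bonds look like at the saddle point? Charges and Wiberg bond orders were taken from GFN2-xTB. The computed structure has C2-O8 with a bond order of 0.41 in the transition state and Cl7-C2 with a bond order of 0.92. Beside them comes C5-O8 with a bond order of 1.26.

Then the bond that forms, C2-O8. The computation shows a C2-O8 separation of 1.35 Å at the path's end and C2-O8 at 1.90 Å in the transition structure. The forecast of 1.85 Å for C2-O8 came out 0.05 Å too short.

Now the bond that breaks, Cl7-C2. The optimised structures have Cl7-C2 measuring 1.74 Å in the path's first minimum and Cl7-C2 at 1.77 Å at the saddle point. The forecast of 2.05 Å for Cl7-C2 ended up 0.28 Å too long. The potential stands in for ωB97M-V/def2-TZVPD. A correction fitted to DFT on similar steps lowered the energy of the saddle point by three tenths of a kcal/mol.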